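What has to be known before any energy is asked for? The drawing, to begin with: `CC(C)/[CH:8]=[S+:3]/[O-:4].C/[CH:7]=[CH:5]\c1ccoc1>>CC(C)[C@@H:8]1[S:3][O:4][C@H:7](C)[C@@H:5]1c1ccoc1`. On the left, C8 carries an isopropyl group and is double-bonded to S3, which bears the positive charge and carries O4, which bears the negative one. In the partner, C7 carries a methyl group, and C5, at the other end of the double bond, carries the furan ring.

What must change? Two bonds form, C8-C5 and O4-C7, and they close a five-membered ring of C8, S3, O4, C7 and C5 in the product. C8-S3 drops to a single bond, and so does C5-C7. As drawn, from left to right, this step is a 1,3-dipolar cycloaddition of a sulfine (a thiocarbonyl oxide) to an alkene.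

Where does any barrier for this step come from? The saddle point and the minima on both sides were optimised at B3LYP-D3(BJ)/def2-SVP in the gas phase, and every other level here is a single point on those geometries. At the saddle point the reacting atoms form a ring of five atoms, and its shape is endo. Three questions stay open. How high is the barrier at the geometry's own level? What do the two single-point levels give for this same saddle point? And how far does each of them stand from the geometry's own level?

What follows is electronic energy at B3LYP-D3(BJ)/def2-SVP in the gas phase wherever nothing else is named, with each barrier counted from the separated molecules. The geometry's own level gives a barrier of 6.7 kcal/mol in electronic energy above the separated molecules at B3LYP-D3(BJ)/def2-SVP in the gas phase. The first single point gives a barrier of 11.0 kcal/mol in electronic energy above the separated molecules at M06-2X/6-311+G(d,p)//B3LYP-D3(BJ)/def2-SVP in the gas phase. The second comes to a barrier of 11.8 kcal/mol in electronic energy above the separated molecules at ωB97X-D/def2-SVP//B3LYP-D3(BJ)/def2-SVP in the gas phase.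

And the energy between the two sides of the step? Here the geometry's own level gives a reaction energy of -45.0 kcal/mol in electronic energy between the separate, relaxed molecules of the two sides at B3LYP-D3(BJ)/def2-SVP in the gas phase. Next comes a reaction energy of -49.4 kcal/mol in electronic energy between the separate, relaxed molecules of the two sides at M06-2X/6-311+G(d,p)//B3LYP-D3(BJ)/def2-SVP in the gas phase. The remaining level gives a reaction energy of -51.2 kcal/mol in electronic energy between the separate, relaxed molecules of the two sides at ωB97X-D/def2-SVP//B3LYP-D3(BJ)/def2-SVP in the gas phase.

That leaves the last question, level by level, in the same order. Take the first single point: in electronic energy in the gas phase, the change from B3LYP-D3(BJ)/def2-SVP to M06-2X/6-311+G(d,p)//B3LYP-D3(BJ)/def2-SVP raises the barrier, counted from the separated molecules, by 4.3 kcal/mol. Now the second: in electronic energy in the gas phase, the change from B3LYP-D3(BJ)/def2-SVP to ωB97X-D/def2-SVP//B3LYP-D3(BJ)/def2-SVP raises the barrier, counted from the separated molecules, by 5.1 kcal/mol. Outside that comparison, ωB97M-V/def2-TZVP, which benchmarks usually find more accurate, gives this step a barrier of 17.9 kcal/mol and a reaction energy of -37.8 kcal/mol on the same geometries.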